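A: Start with the groups in `C[C@:1]1(c2ccc(C#N)cc2)[CH:9]=[CH:7][CH2:5][S:3]1(=O)=O>>C/[C:1](c1ccc(C#N)cc1)=[CH:9]\[CH:7]=[CH2:5].O=[S:3]=O`. C1 carries four different groups: a methyl group, a phenyl ring with a cyano group at its para position, the sulfur S3 and the alkene carbon C9.

B: And the other carbon on sulfur?

A: C5 is a plain methylene, bonded to S3 and to the alkene carbon C7. S3 carries two oxygens, double-bonded as drawn, and it closes the five-membered ring of C1, C9, C7, C5 and S3.

B: What has to change between the two sides of the arrow?

A: Both carbon-sulfur bonds go: C1-S3 breaks and C5-S3 breaks, and S3 leaves with its two oxygens as sulfur dioxide. The four carbons remain one chain. C1-C9 rises to a double bond, C7-C5 rises to a double bond, and C9-C7 drops to a single bond.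

B: The alkene of the ring therefore ends up as the central single bond of a diene?

A: Yes. One end of that diene is C1, with its methyl group and its aryl ring, and the other end is the methylene C5.

B: What about the substituents themselves?

A: The methyl group and the aryl ring stay on C1, and the cyano group keeps all its bonds. C1 is a stereocentre in the ring as drawn, and it has three neighbours in the diene.

B: Two bonds break, three change order, and no pair of atoms gains a bond it lacked. One ring gives two molecules. How high is the pass from the closed ring to the open chain?

A: No structure was relaxed in a solvent: each number there rests on single points at the gas-phase geometries and is set against the gas phase; energies are electronic, at B3LYP-D3(BJ)/def2-SVP, the barrier counted from the minimum at the reactant end of the path; 0.5 kcal/mol or less counts as about the same. The calculation finds a barrier of 18.0 kcal/mol in the gas phase.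

B: The conductor-like model raises the barrier by 1.2 kcal/mol in acetonitrile and raises it by 0.7 kcal/mol in toluene.

A: SMD raises the barrier by 1.0 kcal/mol in acetonitrile and raises it by 0.4 kcal/mol in toluene: the second counts as about the same as in the gas phase.

B: The conductor-like model and SMD lie within 0.5 kcal/mol of each other in the barrier, for each solvent.

A: The charges are IAO charges.

B: The labelled atoms as drawn are the ring carbons C1, C9, C7 and C5 and the ring sulfur S3: C1-S3 and C5-S3 break, C1-C9 and C7-C5 rise to double bonds, and C9-C7 drops to a single bond.

A: At the transition state the labelled atoms bear 0.62 e less charge, signs aside, than at the reactant end of the path. Take 100 steps computed alike whose labelled atoms bear over 0.10 e less charge, signs aside, at the transition state: acetonitrile in the conductor-like model lowers the barrier in 31 of them, leaves it about the same in 35 and raises it in 34; this step is among the 34 with the higher barrier; in SMD acetonitrile raises this step's barrier. With the geometries unchanged, a better level, ωB97M-V/def2-TZVP, gives this step a gas-phase barrier of 32.6 kcal/mol.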